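What does the drawing alone tell? The tert-butoxy member is `[N-:7]=[N+:3]=[O:8].CC(C)(C)O[C:1](C)=[CH2:5]>>CC(C)(C)O[C@:1]1(C)[N:7]=[N:3][O:8][CH2:5]1`. C1 carries a methyl group and a tert-butoxy group bonded through its oxygen, and C5 is a methylene end. O8-C5 forms, N7-C1 forms, C5-C1 and N3-O8 each drop to a single bond, and a ring of five atoms closes. The other member, `[CH2:5]=[C:1](C)C(=O)OC(C)(C)C`, has a tert-butoxycarbonyl group in that place on C1, bonded through its carbonyl carbon. The varied group sits directly on an atom that gains a bond.

What should that one group do? The forecaster reasoned that nitrous oxide is a weak dipole with a low-lying empty orbital. It reasoned that the alkene's filled orbital paired with that empty orbital would matter most. The tert-butoxy oxygen was expected to donate its lone pair into the double bond and raise that filled orbital. The ester was expected to withdraw electron density and lower that orbital, and its conjugation should be partly lost as C1 pyramidalizes. The forecaster concluded that the tert-butoxy member would have the lower barrier, and it judged that the poor reactivity of nitrous oxide would damp the margin.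

The level is ωB97M-V/def2-TZVP//B3LYP-D3(BJ)/def2-SVP in the gas phase, the energies are given in electronic energy and a barrier is counted from the separated molecules, unless something else is named. As to the order of the two members, the blind forecast that the tert-butoxy member would have the lower barrier does not hold: the barrier in electronic energy above the separated molecules at ωB97M-V/def2-TZVP//B3LYP-D3(BJ)/def2-SVP in the gas phase for the tert-butoxy member, 34.1 kcal/mol, is higher than that for the tert-butoxycarbonyl member, 28.1 kcal/mol. The blind forecast of 3.0 kcal/mol for the gap by which the tert-butoxy member would lie below the other, both barriers taken in electronic energy above the separated molecules at ωB97M-V/def2-TZVP//B3LYP-D3(BJ)/def2-SVP in the gas phase, came out 9.0 kcal/mol too large. How far apart do the two barriers stand? The barrier in electronic energy above the separated molecules at ωB97M-V/def2-TZVP//B3LYP-D3(BJ)/def2-SVP in the gas phase of the tert-butoxy member lies 6.0 kcal/mol above that of the tert-butoxycarbonyl member.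

What has to be known next is the transition state of each member. The group sits on C1. The bond to ask about there is N7-C1, and then O8-C5 at the methylene end. Bond orders are Wiberg bond orders in the IAO basis, at B3LYP-D3(BJ)/def2-SVP. Bond by bond, the two members are about the same in the O8-C5 distance, the N7-C1 distance, the share of its change in bond order that O8-C5 has made and the share of its change in bond order that N7-C1 has made, all at the transition state. And the place of this saddle point along the path? The transition state is central in both members.

Where does the step end? The products are `CC(C)(C)O[C@@]1(C)CON=N1` and `CC(C)(C)OC(=O)[C@]1(C)CON=N1`, and the reaction energy in electronic energy between the separate, relaxed molecules of the two sides at ωB97M-V/def2-TZVP//B3LYP-D3(BJ)/def2-SVP in the gas phase for the tert-butoxycarbonyl member, -8.9 kcal/mol, and that for the tert-butoxy member, -9.1 kcal/mol, are about the same.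

One doubt remains: does the order of the two barriers hang on the level chosen for the energies? The barrier in electronic energy above the separated molecules at B3LYP-D3(BJ)/def2-SVP in the gas phase for the tert-butoxycarbonyl member, 23.4 kcal/mol, is lower than that for the tert-butoxy member, 28.1 kcal/mol.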